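What the forecaster could see in this case was limited to the drawn structures, the list of changing bonds, the level, the medium and the question put to it; no number of the calculation was available. The step under discussion is `C[C:3](C)=[N:2][C:5](N)=[C:6](N)N>>C[C:3]1(C)[N:2]=[C:5](N)[C:6]1(N)N`. In the open chain, C3 carries two methyl groups and is double-bonded to N2, and N2 is singly bonded to C5. C5 carries one amino group and is double-bonded to C6, which carries two amino groups. C6-C3 forms, and the drawn product holds a ring of four atoms: C3, N2, C5 and C6. In the same step C5-N2 rises to a double bond, while C5-C6 and C3-N2 each drop to a single bond. No bond breaks.

The forecaster pictured a four-electron electrocyclic closure. It reasoned that the amino groups would make C6 the nucleophilic end and C3 the electrophilic end, a premise probably mistaken in part, since the two amino groups on C6 favour C5 as the nucleophilic carbon and only the one on C5 favours C6. The forecaster expected this pairing to lower the barrier, since charge transfer toward C3 could begin before the full pericyclic reorganisation. The forecaster thought the two methyl groups on C3 would make the new bond longer and weaker. The forecaster argued that a four-membered ring would carry an intrinsic penalty. It reasoned that conjugation would be lost and that donation from the amino groups on C6 would be wasted. The forecaster concluded that the closed ring would lie above the open chain. It expected the transition state to resemble the ring more than the chain. The forecaster guessed a barrier height, a length for C6-C3 at the saddle point and a late transition state.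

What follows is electronic energy at ωB97M-V/def2-TZVP on geometries from B3LYP-D3(BJ)/def2-SVP in the gas phase wherever nothing else is named, with each barrier counted from the minimum at the reactant end of the path. The ring closure requires a barrier in electronic energy above the minimum at the reactant end of the path at ωB97M-V/def2-TZVP//B3LYP-D3(BJ)/def2-SVP in the gas phase that comes to 34.4 kcal/mol. The blind forecast of 32.0 kcal/mol for the barrier in electronic energy above the minimum at the reactant end of the path at ωB97M-V/def2-TZVP//B3LYP-D3(BJ)/def2-SVP in the gas phase lies 2.4 kcal/mol under the calculated value. The overall balance of the step is a reaction energy in electronic energy between the minima at the two ends of the path at ωB97M-V/def2-TZVP//B3LYP-D3(BJ)/def2-SVP in the gas phase that comes to -2.6 kcal/mol. At this level and between these minima, the forecast that the closed ring would lie above the open chain does not hold. The path has a single stage, and the calculation characterises it by a single imaginary frequency of 318i cm-1.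

The optimised structures place the new bond at a C6-C3 distance of 1.60 Å at the product end of the path. For the same pair of atoms the calculation has a C6-C3 distance of 2.26 Å at the transition state. The forecast of 2.05 Å for C6-C3 is 0.21 Å shorter than the calculated value.

By bond order is meant the Wiberg bond order in the IAO basis, by charge the IAO charge, at B3LYP-D3(BJ)/def2-SVP. The atoms joined by the new bond come next, with a charge of 0.09 e on C6 at the reactant end of the path and a charge of 0.12 e on C6 at the transition state. The partner atom has a charge of 0.17 e on C3 at the reactant end of the path and a charge of 0.12 e on C3 at the transition state. For the bonds themselves the calculation has C6-C3 with a bond order of 0.39 and C5-C6 with a bond order of 1.16. The remaining pair shows C5-N2 with a bond order of 1.44 and C3-N2 with a bond order of 1.27. C6-C3 has covered 39% of the way to its product bond order. On where the top of the barrier lies along the path, the blind forecast that the transition state would be late does not hold: the transition state is early.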